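Let us put the step on the board: `[CH2:6]([c:8]1oc(-c2cccc(c2)F)nn1)n1c(c2c(cccc2)s1)=O.c1c2c(ccc1)C([N:5](C2=O)[O:9])=O>>[CH:6]([c:8]1oc(-c2cccc(c2)F)nn1)n1sc2ccccc2c1=O.O=C1[N:5]([OH:9])C(c2c1cccc2)=O`.

First, the forecaster thought that the electrophilic oxygen radical of the phthalimide oxyl should take H6 from C6. The drawing shows a hydrogen atom transfer to the phthalimide N-oxyl radical. The forecaster was given the structures, the bonds that change, the method and the questions, but no number.

Let us read the drawing together. C6 carries H6 and is bonded to a ring nitrogen and to C8. That ring nitrogen belongs to a five-membered ring that also holds a sulfur atom and a carbonyl carbon. C8 belongs to a second five-membered ring, one with two nitrogens and one oxygen. On the other partner, O9 sits on N5, and N5 stands between two carbonyl carbons.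

Now we follow the forecaster's argument. The forecaster judged that the new oxygen-hydrogen bond should be only moderately strong, because the oxyl radical would be somewhat stabilised. It reasoned that the carbon-hydrogen bond at C6 would be weakened on two sides, by the nitrogen lone pair and by the oxadiazole ring. The forecaster expected the step to be close to thermoneutral. It also expected polar effects to work against the step. The forecaster reasoned that the electron-poor oxadiazole and the acylated nitrogen would make C6 a poor donor, which should raise the barrier above that of a simple benzylic donor. It thought the nitrogen lone pair should offset part of that penalty. The forecaster expected weak contacts between the partners to add to the apparent barrier. It reasoned that a transfer close to thermoneutral should have an almost central transition state. It expected the oxygen-hydrogen bond to be intrinsically shorter, so the carbon side should be slightly longer.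

We turn to the calculation. Both energies and geometries were obtained with a neural network potential, OrbMol v2. The potential aims to copy ωB97M-V with def2-TZVPD. A small network trained on related steps at the potential's target DFT level corrected the electronic energies. Counting starts at the two partners' complex, in gas-phase electronic energy.

How high is the step? We get a barrier of 24.1 kcal/mol. The blind forecast of 14.0 kcal/mol for the barrier turned out 10.1 kcal/mol too low. One arrangement and conformer of the partners was followed, and a lower one is not ruled out.

Let us look at the surroundings of the moving hydrogen. On the carbon side we have a C6-C8 distance of 1.49 Å at the reactant end, C6-C8 measuring 1.46 Å in the transition structure and C6-C8 measuring 1.39 Å at the end of the path. On the imide side we have an N5-O9 distance of 1.25 Å at the reactant end of the path, N5-O9 measuring 1.32 Å at the transition state and N5-O9 measuring 1.36 Å at the path's product end.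

C6-H6 is the bond that breaks. In the reactant we read C6-H6 measuring 1.09 Å at the start of the path, and the saddle point shows C6-H6 at 1.33 Å in the transition structure. The forecast of 1.28 Å for C6-H6 was 0.05 Å too short.

H6-O9 is the new bond. In the product we find H6-O9 of length 0.98 Å at the product end of the path, and the optimised saddle point has H6-O9 at 1.23 Å in the transition structure. The forecast of 1.21 Å for H6-O9 proved 0.02 Å too short. Electronic energies contain no zero-point energy, while a hydrogen moves in this step. The drawing leaves out a hydrogen bond from the former H6 to a ring nitrogen (one bond from C8), present at the end.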